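The forecaster pictured a four-membered ring on seeing the structures. It reasoned that the four reacting atoms would have to close into such a ring, and it expected the exchange of bonds to be a synchronous one.

What do the structures themselves show? The reactants are `[NH:3]=[CH2:9]` and `[H]/N=[C:2](/C(=O)O)[NH:1]C`, and the product is the single molecule `[H]/N=[C:2](/C(=O)O)[NH:3][CH2:9][NH:1]C`. The methylamino nitrogen N1 is bonded to C2 in the reactant, and C2 also carries an imino nitrogen and a carboxylic acid group. In the product the two atoms of the small imine stand between N1 and C2. C9-N1 forms, N3-C2 forms, and N1-C2 breaks. The double bond C9-N3 drops to a single bond. Every hydrogen keeps its place on both sides.

What did the forecaster make of the barrier? The forecaster reasoned that no proton moves and that nothing would ease the geometry of the small ring. The forecaster judged C2 to be electrophilic, and it thought that the imino nitrogen and the carbonyl group would take up the charge brought in by N3. It reasoned that the methyl group should make N1 a fair nucleophile toward the unhindered C9. The barrier it guessed was the balance of these thoughts.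

What did it think of the two bonds at C2? The forecaster expected the new bond from N3 to be somewhat advanced at the saddle point, since it held C2 to be electrophilic. It expected the old bond to N1 to be clearly stretched beyond its resting length.

Where did it place the transition state? The forecaster argued that a pi bond would be traded for a sigma bond with an amidine unit kept, so that energy should be released. It thought that this would pull the saddle point only slightly toward the reactants, and it concluded that the transition state should be central.

How does the ring look at the saddle point? The calculation gives lengths of 1.63 Å for C9-N1 and 2.34 Å for N3-C2 and 1.51 Å for N1-C2 at the transition state.

How far has each bond changed? Here by bond order is meant the Wiberg bond order in the IAO basis, by charge the IAO charge, at B3LYP-D3(BJ)/def2-SVP on the data set's geometries. The calculation finds that C9-N1 stands at 70% of its change in bond order at the transition state, and N3-C2 stands at 16% of its change in bond order. For the bond that breaks, N1-C2 stands at 27% of its change in bond order. Over the ring as a whole, the three forming and breaking bonds have made 38% of their change in bond order on average. The calculation also gives a synchronicity of 0.57 at the transition state. The exchange is thus less synchronous than the forecaster expected, with C9-N1 well ahead of the other two bonds.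

Where does the charge sit? The calculation puts a charge of -0.69 e on N3 at the transition state and a charge of 0.22 e on C2.

How high is the saddle point? For what comes now, energies are given in electronic energy at B3LYP-D3/TZVP in the gas phase, unless something else is named, and a barrier is counted from the separate reactants, each as the data set optimised it on its own. The energies are the RGD1 data set's own, at B3LYP-D3/TZVP; the set assigned the saddle point to this reaction with a trained classifier and reports no path followed from it at a DFT level; bond orders and charges are ours, at B3LYP-D3(BJ)/def2-SVP on the data set's geometries. The calculation gives a barrier of 46.8 kcal/mol in electronic energy at B3LYP-D3/TZVP in the gas phase (above the separate reactants, each as the data set optimised it on its own). For the two sides it gives a reaction energy of -17.2 kcal/mol in electronic energy at B3LYP-D3/TZVP in the gas phase (between the molecules of the two sides, each as the data set optimised it on its own). The way back has a reverse barrier of 64.0 kcal/mol in electronic energy at B3LYP-D3/TZVP in the gas phase (above the product as the data set optimised it on its own).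

What became of each guess? On the height of the saddle point: the blind forecast of 32.0 kcal/mol for the barrier in electronic energy at B3LYP-D3/TZVP in the gas phase (above the separate reactants, each as the data set optimised it on its own) came out 14.8 kcal/mol too low. On the new bond at C2: the blind forecast of 1.75 Å for N3-C2 at the transition state came out 0.59 Å too short. On the old bond at C2: the forecast of 1.95 Å for N1-C2 came out 0.44 Å too long. On the character of the saddle point: the blind forecast that the transition state would be central does not hold: the transition state is early.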